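`C/[N+:6]([O-:2])=[CH:4]/c1ccccc1F.C1[CH:1]=[CH:7]1`

The bonds to be made are C4-C1 and O2-C7 in the reaction `C/[N+:6]([O-:2])=[CH:4]/c1ccccc1F.C1[CH:1]=[CH:7]1>>C[N:6]1[O:2][C@H:7]2C[C@H:1]2[C@H:4]1c1ccccc1F`. As drawn, from left to right, this step is a 1,3-dipolar cycloaddition of a nitrone to an alkene. On the left stand two molecules. The nitrone has a formal positive charge on N6, a formal negative charge on O2, and a double bond between N6 and C4. N6 also bears a methyl group, and C4 bears one hydrogen and a phenyl ring with a fluorine on the ring carbon next to the point of attachment. The second molecule is cyclopropene, a three-membered ring in which C1 and C7 are joined by a double bond and linked through a methylene group, each of them bearing one hydrogen. On the right stands one bicyclic molecule with no formal charges. C4-N6 drops to a single bond. C1-C7 drops to a single bond, and the three-membered ring is now a cyclopropane. The new bonds C4-C1 and O2-C7 close a ring of five atoms, N6, O2, C7, C1 and C4, which shares C1-C7 with the cyclopropane. In the product, C1, C7 and C4 are stereocentres, each drawn with a defined configuration. The comparison is of electronic energies in the gas phase; by reaction energy is meant the difference between the separate, relaxed molecules of the two sides; the geometries come from B3LYP-D3(BJ)/def2-SVP and stay the same at both levels. At B3LYP-D3(BJ)/def2-SVP this step's reaction energy is -49.7 kcal/mol; at ωB97M-V/def2-TZVP it is -55.4 kcal/mol, a shift of -5.7 kcal/mol. Within the class, over 482 counted steps, the median shift is -3.8 kcal/mol and eight of ten fall between -6.0 kcal/mol and -2.4 kcal/mol; among those counted, this step lies inside that span. On a further step of the class, the estimate of the reaction energy at ωB97M-V/def2-TZVP is the value at B3LYP-D3(BJ)/def2-SVP less 3.8 kcal/mol; 2.2 kcal/mol is the margin, as far as that span reaches from the median; the margin is on the shift between the two levels alone, not on how accurate either level is. This step by the rule: -49.7 kcal/mol less 3.8 kcal/mol comes to -53.5 kcal/mol, where ωB97M-V/def2-TZVP gives -55.4 kcal/mol, 1.9 kcal/mol away, inside the margin.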